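Start with the drawing and see which groups sit around the reacting atoms: `C(/C=C/c1ccc(c(O)c1)OC)c1c([c:4]c(c(OC)c1)OC[CH:2]=[CH2:5])CC=C>>c1c(/C=C/Cc2cc(c3[c:4]([C@H:2]([CH2:5])CO3)c2CC=C)OC)ccc(OC)c1O`. C4 is the ring carbon that carries the unpaired electron. One neighbour of C4 bears an allyl group, and the other neighbour bears the oxygen of an allyloxy chain. In that chain, C2 is the internal alkene carbon and C5 the terminal one.

Which bonds must change? C2-C4 forms, and C5-C2 becomes a single bond. In the product as drawn, C5 carries the unpaired electron. The step is a closure of a five-membered ring by an aryl radical at an allyl group.

What would you expect from these structures alone? The forecaster reasoned that an in-plane unpaired electron would make the radical highly reactive. It argued that the new sigma bond should outweigh the lost pi bond, so the transition state should be early. The forecaster judged that the main cost would be bringing the alkene over the radical orbital against the short tether. A folded reactant should lessen that cost. An early transition state should leave the forming bond stretched, though the tether should shorten it slightly.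

Now the saddle point: how long is the forming bond there? The calculation finds C2-C4 at 2.34 Å in the transition state, with C5-C2 of length 1.34 Å in the transition structure. The forecast of 2.30 Å for C2-C4 ended up 0.04 Å too short. For scale, the two outer pictures show C5-C2 at 1.32 Å at the path's start and C5-C2 at 1.48 Å at the product end. The new bond stands as C2-C4 at 1.53 Å at the path's end.

How high is the climb? Gas-phase electronic energy is meant, counted from the path's first minimum. The energies and coordinates come from a neural network potential, OrbMol v2. The climb comes out as a barrier of 2.4 kcal/mol. The blind guess of 5.0 kcal/mol for the barrier proved 2.6 kcal/mol too high. The barrier comes from a single starting conformer.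

And the balance of the whole step? It comes to a -33.6 kcal/mol reaction energy, between the two end minima. The potential approximates ωB97M-V in def2-TZVPD.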